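`C=CC[N+:9](=[CH2:1])[O-:5].Cl[C:4]#[CH:6]`

The bonds to be made are C1-C6 and O5-C4 on one path and C1-C4 and O5-C6 on the other, all of them between `C=CC[N+:9](=[CH2:1])[O-:5]` and `Cl[C:4]#[CH:6]`. C1 is the methylene carbon joined by a double bond to N9, and O5 is the oxygen on N9. O5 has a formal negative charge, while N9 has a formal positive charge and also carries the allyl group. In the alkyne, C4 bears the chlorine and C6 the hydrogen. C1 and O5 are the two ends of a three-atom unit, each end takes up one alkyne carbon, and the alkyne offers exactly two pairings. In both pairings C1-N9 drops to a single bond, the triple bond between C4 and C6 drops to a double bond, and a ring of five atoms closes through N9. No bond is broken outright: every atom of the two starting molecules stays attached to its old neighbours. The path named substituted carbon at oxygen joins C4, the carbon with the chlorine, to O5 and leads to `C=CCN1CC=C(Cl)O1`, with the full change `C=CC[N+:9](=[CH2:1])[O-:5].Cl[C:4]#[CH:6]>>C=CC[N:9]1[CH2:1][CH:6]=[C:4](Cl)[O:5]1`. The path named substituted carbon at carbon joins C4 to C1 and leads to `C=CCN1CC(Cl)=CO1`, with the full change `C=CC[N+:9](=[CH2:1])[O-:5].Cl[C:4]#[CH:6]>>C=CC[N:9]1[CH2:1][C:4](Cl)=[CH:6][O:5]1`. The two products are isomers: each keeps the allyl group on N9 and a ring double bond between C4 and C6, and they differ in whether the chlorine-bearing carbon is bonded to O5 or to C1. Throughout, bond orders are Wiberg bond orders in the IAO basis, at B3LYP-D3(BJ)/def2-SVP. Three questions stand open. How far have the new bonds come at each transition state? How high is the barrier on each path, counted from the same two molecules? Do the two paths separate in the calculation?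

At both transition states the reacting atoms form a ring of five atoms: C1, N9, O5, C4 and C6. Taking the pairing of C4 with O5 to its saddle point, one arrives at a structure with lengths of 2.27 Å for C1-C6 and 2.16 Å for O5-C4 at the transition state of the substituted carbon at oxygen path. In bond order, C1-C6 has made 30% of its change in bond order, and O5-C4 has made 25% of its change in bond order. The pairing of C4 with C1 comes to a saddle point with lengths of 2.20 Å for C1-C4 and 2.18 Å for O5-C6 at the transition state of the substituted carbon at carbon path. Here C1-C4 has made 32% of its change in bond order, and O5-C6 has made 26% of its change in bond order.

Now the energies. The level is ωB97M-V/def2-TZVP//B3LYP-D3(BJ)/def2-SVP in the gas phase and the energies are given in electronic energy, unless something else is named; a barrier is counted from the separated molecules. Placed next to each other, the barrier in electronic energy above the separated molecules at ωB97M-V/def2-TZVP//B3LYP-D3(BJ)/def2-SVP in the gas phase on the substituted carbon at carbon path, 12.4 kcal/mol, and that on the substituted carbon at oxygen path, 11.4 kcal/mol, are about the same. As a single gap, the barrier in electronic energy above the separated molecules at ωB97M-V/def2-TZVP//B3LYP-D3(BJ)/def2-SVP in the gas phase of the substituted carbon at oxygen path and that of the substituted carbon at carbon path lie 0.9 kcal/mol apart, which counts as about the same. For the choice between the paths, the substituted carbon at oxygen path and the substituted carbon at carbon path lie too close to name a winner.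

What, then, sets the two saddle points apart? Their position along the path is one question, and here the transition state is early in both paths. The balance of the two new bonds is another. Is one of them further along on the path with C4 bonded to O5? At the transition state of the substituted carbon at oxygen path, C1-C6 and O5-C4 are about equally far along. The products differ too, in the neighbour of the chlorine-bearing carbon. How do the two sides of each reaction compare? The reaction energy in electronic energy between the separate, relaxed molecules of the two sides at ωB97M-V/def2-TZVP//B3LYP-D3(BJ)/def2-SVP in the gas phase on the substituted carbon at oxygen path, -57.3 kcal/mol, is lower than that on the substituted carbon at carbon path, -56.0 kcal/mol. For the geometries' own level, the barrier in electronic energy above the separated molecules at B3LYP-D3(BJ)/def2-SVP in the gas phase on the substituted carbon at carbon path, 7.7 kcal/mol, and that on the substituted carbon at oxygen path, 7.5 kcal/mol, are about the same.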